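`[H]/[N:8]=[C:9](\C)CC.[H]/N=[C:4](/C)[NH2:7]`

Question: what does replacing the ethyl group on C9 by an amino group do to the barrier of this four-atom exchange, and what differs at the two transition states?

Read the structures as drawn. Both members use the same partner, `[H]/N=[C:4](/C)[NH2:7]`, in which C4 carries a methyl group, an imine nitrogen and the amino nitrogen N7. The other partner is `[H]/[N:8]=[C:9](\C)CC` in the ethyl member and `[H]/[N:8]=[C:9](\C)N` in the amino member. In each, C9 is doubly bonded to N8 and bears a methyl group beside the varied group. The change therefore sits directly on a reacting atom, the carbon that receives N7. Between reactants and product, C9-N7 forms, C4-N8 forms, C4-N7 breaks, and C9-N8 drops to a single bond. The reacting atoms form a ring of four atoms at the transition state. The products are `[H]/N=C(/C)NC(C)(N)CC` and `[H]/N=C(/C)NC(C)(N)N`.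

From the structures alone, the forecaster reasoned that the barrier would depend on how willingly C9 gives up its double bond to nitrogen. It reasoned that an amino group on C9 would donate its lone pair into that double bond, and that this delocalisation would be lost once C9 becomes tetrahedral. The forecaster thought that the same donation would make C9 a poorer electrophile. The ethyl member's C9 was expected to be an ordinary imine carbon, with nothing of consequence to give up. The forecaster argued that the stronger nucleophile at N8 in the amino member would help the attack on C4, but it judged that this help should count for less than the penalty at C9. The forecaster expected the ethyl member to have the lower barrier.

The convention for all energies: barriers are counted from the separate reactants, each as the data set optimised it on its own; unless something else is named they are given in electronic energy, in the gas phase, at B3LYP-D3/TZVP. The energies are the RGD1 data set's own, at B3LYP-D3/TZVP; the set assigned each saddle point to its reaction with a trained classifier and reports no path followed from any of them at a DFT level; bond orders and charges are ours, at B3LYP-D3(BJ)/def2-SVP on the data set's geometries. On the two barriers: the blind forecast that the ethyl member would have the lower barrier holds: the barrier in electronic energy at B3LYP-D3/TZVP in the gas phase (above the separate reactants, each as the data set optimised it on its own) for the amino member, 63.2 kcal/mol, is higher than that for the ethyl member, 57.2 kcal/mol. In the calculation, the barrier in electronic energy at B3LYP-D3/TZVP in the gas phase (above the separate reactants, each as the data set optimised it on its own) of the ethyl member lies 6.0 kcal/mol below that of the amino member. As for the size of the gap, the blind forecast of 5.0 kcal/mol for the gap by which the ethyl member would lie below the other, both barriers taken in electronic energy at B3LYP-D3/TZVP in the gas phase (above the separate reactants, each as the data set optimised it on its own), came out 1.0 kcal/mol too small, which counts as a hit.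

Now the two transition states. For what follows, the bond orders are of Wiberg's kind, in the IAO basis and the charges are IAO charges, at B3LYP-D3(BJ)/def2-SVP on the data set's geometries. The varied group stands on C9, and the bond to ask about next is the new one at that carbon: the share of its change in bond order that C9-N7 has made at the transition state of the ethyl member, 73%, is larger than the share of its change in bond order that N7-C9 has made at the transition state of the amino member, 57%. The other new bond is made at C4: the share of its change in bond order that C4-N8 has made at the transition state of the ethyl member, 33%, is smaller than that at the transition state of the amino member, 46%. Within the ethyl member, at the transition state of the ethyl member, C4-N8 is less advanced than C9-N7, and C4-N7 and C4-N8 are about equally far along at the transition state of the ethyl member. For the amino member, at the transition state of the amino member, N7-C9 is further along than C4-N7. Some quantities do not separate the pair: the two members are about the same in the share of its change in bond order that C4-N7 has made and the charge on C4, all at the transition state. On position, the transition state is central in both members.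

Next come the charges on the reacting atoms. At the substituted carbon, the charge on C9 at the transition state of the amino member, 0.36 e, is more positive than that at the transition state of the ethyl member, 0.26 e. At the migrating amino nitrogen, the charge on N7 at the transition state of the amino member, -0.42 e, is more negative than that at the transition state of the ethyl member, -0.33 e. At the imine nitrogen, the charge on N8 at the transition state of the amino member, -0.57 e, is more positive than that at the transition state of the ethyl member, -0.65 e.

The product side differs too: the reaction energy in electronic energy at B3LYP-D3/TZVP in the gas phase (between the molecules of the two sides, each as the data set optimised it on its own) for the amino member, -4.7 kcal/mol, is higher than that for the ethyl member, -13.2 kcal/mol.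

Which of the charges goes with the barrier in this pair?

In this pair the lower barrier in electronic energy at B3LYP-D3/TZVP in the gas phase goes with the more negative charge on N8 at the transition state.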